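Start with what the forecaster had in hand and what it lacked. It saw the drawn structures, the list of bonds that change, the method and the medium. It saw no energy, no distance, no bond order. You are in the same position for the next few minutes, so look at the drawing with me: `[CH:8]#[N+:5][O-:4].CC(=O)/[CH:1]=[CH:3]/N(C)C>>CC(=O)[C@@H:1]1[CH:8]=[N:5][O:4][C@H:3]1N(C)C`.

Who is who? Partner A is `[CH:8]#[N+:5][O-:4]`, which bears O4, N5 and C8, and partner B is `CC(=O)/[CH:1]=[CH:3]/N(C)C`, which bears C1 and C3. Partner A is a chain of three heavy atoms, drawn with a positive formal charge on N5 and a negative one on O4. In partner B the acetyl group stands on C1 and the dimethylamino group on C3. Two new bonds are needed: C8-C1 forms and O4-C3 forms. The product `CC(=O)[C@@H]1C=NO[C@H]1N(C)C` then holds a five-membered ring.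

Now the forecast. The forecaster reasoned that the dimethylamino group would push electron density through the double bond onto C1. It reasoned that the acetyl group would pull density the same way, and that C3 would be left as the electrophilic carbon. In partner A it expected C8 to be the electrophilic end and O4 the nucleophilic end. To the forecaster each new bond would therefore pair a nucleophile with an electrophile, and it expected the barrier to profit from that pairing. The forecaster assumed that the complex of the two partners would already be somewhat stabilised, and it expected the climb from there to be an easy one. The forecaster thought that the attack of C1 on C8 would be the leading interaction, so it expected the carbon-carbon contact to be the tighter of the two at the saddle point. The carbon-oxygen contact was expected to trail it by a clear margin. With one bond pictured as advanced and the other as just starting, the forecaster judged that the transition state would be central.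

That is the whole of the expectation. Turn to the optimised saddle point, where the reacting atoms form a ring of five atoms, with the acetyl carbonyl group s-cis to the reacting double bond. How close has C8 come to C1? The geometry has C8-C1 measuring 2.16 Å at the transition state. The forecast of 2.05 Å for C8-C1 came out 0.11 Å too short, which counts as a hit. For scale, the same path closes with C8-C1 measuring 1.51 Å at the product end of the path.

And the oxygen end? There you find O4-C3 measuring 2.57 Å at the transition state. On this distance, the forecast of 2.60 Å for O4-C3 came out 0.03 Å too long, which counts as a hit. The finished ring shows O4-C3 measuring 1.48 Å at the product end of the path.

Distances tell you where the atoms are; bond orders tell you how much bonding there is. One word on terms: by bond order is meant the Wiberg bond order in the IAO basis, by charge the IAO charge, at B3LYP-D3(BJ)/def2-SVP. In these terms C8-C1 has covered 33% of the way to its product bond order at the transition state, and O4-C3 has covered 16% of the way to its product bond order. As for the pair, the two forming bonds have made 24% of their change in bond order on average. Where on the path does that put the saddle point? The blind forecast that the transition state would be central does not hold: the saddle point is early.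

Is charge moving between the two molecules at this point? In the calculation partner A has taken up 0.18 e of charge at the transition state.

What remains is the height of the climb. Before any energy, the convention: what follows is electronic energy at M06-2X/def2-TZVP on geometries from B3LYP-D3(BJ)/def2-SVP in the gas phase wherever nothing else is named, with each barrier counted from the complex of the two partners. Look at the far end of the path for a moment, where the computation arrives at a reaction energy in electronic energy between the minima at the two ends of the path at M06-2X/def2-TZVP//B3LYP-D3(BJ)/def2-SVP in the gas phase that comes to -28.5 kcal/mol. Next, what does it cost to bend each partner into its shape at the saddle point? Here the electronic distortion energy of partner B at B3LYP-D3(BJ)/def2-SVP in the gas phase, 4.4 kcal/mol, is smaller than that of partner A, 19.5 kcal/mol. Against that cost stands an electronic interaction energy of -15.9 kcal/mol between the two distorted partners at the transition state at B3LYP-D3(BJ)/def2-SVP in the gas phase. And how high is the barrier itself? The calculation gives a 23.0 kcal/mol barrier in electronic energy above the complex of the two partners at M06-2X/def2-TZVP//B3LYP-D3(BJ)/def2-SVP in the gas phase. Set beside that number, the blind forecast of 11.0 kcal/mol for the barrier in electronic energy above the complex of the two partners at M06-2X/def2-TZVP//B3LYP-D3(BJ)/def2-SVP in the gas phase came out 12.0 kcal/mol too low.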